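Take the drawing of the step: `C[C:7]1=[C:5](c2cc(F)cc(F)c2)[C@H:8]2CC[C@@H:9]1[C:4]2=[O:3]>>C[C:7]1=[CH:9]CC[CH:8]=[C:5]1c1cc(F)cc(F)c1.[C-:4]#[O+:3]`. On the alkene of the ketone, C7 carries a methyl group and C5 carries a phenyl ring with two fluorine atoms, each meta to the ring carbon joined to C5. The ketone carbon C4 bears O3 and has two ring neighbours, C8 and C9. Each of these carries one hydrogen and one methylene group, and the two methylene groups are joined to each other. C8 is bonded to C5, the aryl-bearing end of the alkene, and C9 is bonded to C7, the methyl-bearing end. The carbonyl group forms a one-carbon bridge across a six-membered ring made up of C5, C7, C9, the two methylene carbons and C8.

As drawn, from left to right, this step is a cheletropic loss of carbon monoxide from a cyclic ketone to a diene.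

The bicyclic ketone is the one starting material, and it gives two molecules: the diene `C[C:7]1=[CH:9]CC[CH:8]=[C:5]1c1cc(F)cc(F)c1` and carbon monoxide, `[C-:4]#[O+:3]`. Two bonds break, C8-C4 and C9-C4, and both belong to the same carbon, C4, which leaves the ring with O3 still attached. C4-O3 is drawn as a double bond in the ketone and as a triple bond in carbon monoxide. Inside the six-membered ring, C8-C5 rises to a double bond and C7-C9 rises to a double bond, while C5-C7 drops to a single bond. The alkene of the ketone has therefore gone, and two alkenes stand in its place, joined through C5-C7. The six ring atoms all stay in the ring, and the step forms no new bond between atoms that were apart.

The groups stay where they were. The methyl group is still on C7 and the difluorophenyl group is still on C5, and these two carbons are now the inner carbons of the diene. C8 and C9 are its outer carbons, each with one hydrogen and one methylene neighbour. Both are drawn as stereocentres in the ketone and as alkene carbons in the product.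

How far have C8-C4 and C9-C4 gone at the saddle point, and where does that place this step among its like?

Counted from the minimum at the reactant end of the path, the energies are electronic, at B3LYP-D3(BJ)/def2-SVP in the gas phase; how far a bond has come is measured by the share made of its change in Wiberg bond order from end to end of the path. The step has a barrier of 35.9 kcal/mol and a reaction energy of +9.6 kcal/mol. At the saddle point C8-C4 measures 2.04 Å (bond order 0.42) and C9-C4 measures 2.16 Å (bond order 0.36). At the saddle point the two breaking bonds have come 57% of their way on the mean; its class, 333 steps computed alike, has a median of 58%, with eight of ten from 56% to 60%: this step lies at the lower edge of that span, within a point of its end. Of these steps the half with a reaction energy of +28.4 kcal/mol or under has its saddle points at a median of 57%, the other half at 58%: within a point of each other: in this class the two halves do not part; this step is of the less uphill half. Beside two other classes computed alike, from the most downhill on, each with its median reaction energy and the median of how far the bonds have come at its saddle points: a 1,3-dipolar cycloaddition of an azomethine ylide to an alkene, 258 steps: -43.0 kcal/mol, 27%; a [2+2] cycloaddition of a ketene with a carbonyl compound to a beta-lactone, 342 steps: -30.7 kcal/mol, 34%; this step's class, 333 steps: +28.4 kcal/mol, 58%. In this step's class the bonds have come within 2 points of the class's median in eight of ten or more of the steps: so much to allow for on a next step of the class.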